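`C([C@H]1[C@H]2[CH2:3][N:6]([C:4](=[O:5])[c:1]3[cH:2]ccc(F)c3)[CH2:7][C@@H]12)Nc1nc(cs1)-c1ncccc1`

The part that moves is C4-N6, the bond between the carbonyl carbon C4 and the ring nitrogen N6 in `C([C@H]1[C@H]2[CH2:3][N:6]([C:4](=[O:5])[c:1]3[cH:2]ccc(F)c3)[CH2:7][C@@H]12)Nc1nc(cs1)-c1ncccc1`. No bond forms or breaks: this is a rotation around the bond from carbon to nitrogen in a tertiary amide. On the carbon side, C4 holds the carbonyl oxygen O5 and a meta-fluorophenyl ring, joined through C1. On the nitrogen side, N6 carries the methylene carbons C3 and C7, and it has no hydrogen. Those methylenes are tied together in a pyrrolidine ring fused to a cyclopropane. The cyclopropane bears an arm: a methylene, an amine nitrogen, then a thiazole carrying a pyridine. That arm lies several bonds away from N6. OrbMol v2 (a neural network potential) yielded the energies and coordinates.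

The drawing leaves several questions open. Which ring methylene faces O5 at each end of the turn, and where do they lean on the way over? Does C4-N6 stretch at the top, and does C4-O5 answer? Does N6 keep its shape there, or does it fold? Does the fluorophenyl ring sit still while the amide turns? What does the whole turn cost?

Take the ends of the motion first. C3 and C7 trade places: C3 is on the side of O5 before the turn, C7 after the turn. The torsions track this swap atom by atom. Before the turn the dihedral angle O5-C4-N6-C3 is about -5°, at the saddle point 67°, after the turn about 170°. The torsion O5-C4-N6-C7 is about -160° before the turn, -58° at the saddle point and about 5° after the turn. At the saddle point both groups on N6 lean toward O5, one on each face of the carbonyl plane.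

Now look at the nitrogen and its bonds. C4-N6 is 1.43 Å at the transition state, against 1.36 Å before the turn and 1.35 Å after the turn. At the saddle point the angle sum at N6 comes to about 335°; it is 357° before the turn and 359° after the turn. C4-O5 goes from 1.22 Å before the turn to 1.21 Å in the transition state and to 1.22 Å after the turn.

Turn next to the aryl side of the carbonyl. C4-C1 turns as well on the way. The tilt about C4-C1, counted from flat, reads about 0° at the saddle, against about 55° before the turn and about 50° after the turn. Before the turn C4-C1 is 1.50 Å, at the transition state 1.49 Å, after the turn 1.50 Å. OrbMol v2 was built to copy ωB97M-V/def2-TZVPD.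

Now for the energies of this turn. Gas-phase electronic energy is meant, counted from the starting form, if nothing else is said. The path carries a barrier of 17.3 kcal/mol in electronic energy. The path began from one starting conformer. The same saddle point gives 16.1 kcal/mol in electronic energy for the reverse step. Counted from the start, the final form is 1.2 kcal/mol higher in electronic energy. With thermal terms added, the calculation gives 17.3 kcal/mol as the free energy of activation at 298 K and one atmosphere (low modes treated after Grimme), and the free energy of the step at 298 K comes to 0.9 kcal/mol. Only one of the two paths over the top was calculated.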